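Which of the two ways of joining `CC(C)/C=[S+]/[O-]` to `C#CCC(F)F` has the lower barrier, and in what do the two transition states differ?

In the labelled sulfine `CC(C)/[CH:1]=[S+:9]/[O-:6]`, C1 carries one hydrogen and the isopropyl group and is doubly bonded to S9. S9 in turn carries O6, with the formal positive charge on S9 and the formal negative charge on O6. In the labelled alkyne `FC(F)C[C:8]#[CH:7]`, C7 carries a hydrogen and C8 carries the difluoroethyl side chain: a methylene group on C8, then a carbon with two fluorines. The reacting ends of the sulfine are C1 and O6, those of the alkyne are C7 and C8, and each end of one molecule must bond to an end of the other. Two pairings can be drawn.

One pairing is the substituted carbon at oxygen path, drawn as `CC(C)/[CH:1]=[S+:9]/[O-:6].FC(F)C[C:8]#[CH:7]>>CC(C)[C@H:1]1[S:9][O:6][C:8](CC(F)F)=[CH:7]1`. The substituted carbon at oxygen path: this sulfine has two forms, and this step starts from the one with the larger group on carbon across from the oxygen; its barrier and reaction energy count from that form alone. In this pairing C1-C7 forms and O6-C8 forms, giving `CC(C)[C@@H:1]1[CH:7]=[C:8](CC(F)F)[O:6][S:9]1`. Going round the drawn ring from C1, one meets S9, O6, C8 and C7. C7, with its hydrogen, stands between C1 and C8, and the side chain sits on the ring carbon bonded to oxygen.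

The other pairing is the substituted carbon at carbon path, drawn as `CC(C)/[CH:1]=[S+:9]/[O-:6].FC(F)C[C:8]#[CH:7]>>CC(C)[C@@H:1]1[S:9][O:6][CH:7]=[C:8]1CC(F)F`. The substituted carbon at carbon path: this sulfine has two forms, and this step starts from the one with the larger group on carbon across from the oxygen; its barrier and reaction energy count from that form alone. In this pairing C1-C8 forms and O6-C7 forms, giving `CC(C)[C@@H:1]1[S:9][O:6][CH:7]=[C:8]1CC(F)F`. Going round this drawn ring from C1, one meets S9, O6, C7 and C8. The isopropyl group and the side chain now sit on neighbouring ring atoms, C1 and C8.

Both products are five-membered rings. In both, C1-S9 drops to a single bond, and C7-C8 is drawn triple in the alkyne and double in the ring. The fork therefore lies in which alkyne carbon meets which end of the sulfine.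

Bond orders are Wiberg bond orders in the IAO basis, at B3LYP-D3(BJ)/def2-SVP. How far have the new bonds come at each transition state? Which of the two has come further on each path? How high is each barrier, and how do the reaction energies compare?

At each transition state the reacting atoms form a ring of five atoms. For the pairing that joins C1 to C7, the optimised structure has C1-C7 at 2.11 Å and O6-C8 at 2.31 Å at the transition state of the substituted carbon at oxygen path. On average the two forming bonds stand at 30% of their change in bond order. The other pairing joins C1 to C8, and there the calculation finds C1-C8 at 2.27 Å and O6-C7 at 2.09 Å at the transition state of the substituted carbon at carbon path. On average the two forming bonds stand at 30% of their change in bond order.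

Now the energies. Unless the sentence names something else, read every energy as electronic energy at ωB97M-V/def2-TZVP on geometries from B3LYP-D3(BJ)/def2-SVP in the gas phase and every barrier as measured from the separated molecules. How high are the two barriers? In the calculation, going from the substituted carbon at carbon path to the substituted carbon at oxygen path lowers the barrier in electronic energy above the separated molecules at ωB97M-V/def2-TZVP//B3LYP-D3(BJ)/def2-SVP in the gas phase by 3.7 kcal/mol, from 22.6 kcal/mol to 18.9 kcal/mol. The substituted carbon at oxygen path is favoured over the substituted carbon at carbon path, of the paths computed.

What sets the two transition states apart? Taking the forming bonds as a pair, the mean share of their change in bond order that the two forming bonds have made at the transition state of the substituted carbon at carbon path, 30%, and that at the transition state of the substituted carbon at oxygen path, 30%, are about the same. Do the two new bonds advance evenly on each path? As a measure of that, the synchronicity at the transition state of the substituted carbon at carbon path, 0.93, is larger than that at the transition state of the substituted carbon at oxygen path, 0.74. Bond by bond, at the transition state of the substituted carbon at oxygen path, O6-C8 is less advanced than C1-C7. On the other pairing, at the transition state of the substituted carbon at carbon path, C1-C8 and O6-C7 are about equally far along. Where along the reaction do these structures stand? The transition state is early in both paths.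

Next come the two closed rings. For these products, the reaction energy in electronic energy between the separate, relaxed molecules of the two sides at ωB97M-V/def2-TZVP//B3LYP-D3(BJ)/def2-SVP in the gas phase on the substituted carbon at oxygen path, -55.3 kcal/mol, is lower than that on the substituted carbon at carbon path, -53.5 kcal/mol. And with the method used for the geometries? The barrier in electronic energy above the separated molecules at B3LYP-D3(BJ)/def2-SVP in the gas phase on the substituted carbon at carbon path, 11.8 kcal/mol, is higher than that on the substituted carbon at oxygen path, 7.8 kcal/mol.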